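How far does the barrier of this step depend on the kind of calculation behind it, and what do I allow for on a next step of the same kind?

Start with what sits on the reacting atoms in `C[C:6](C)=[CH:2]N.N=[C:5]=[O:8]>>[H]/N=[C:5]1/[O:8][CH:2](N)[C:6]1(C)C`: C2 bears an amino group and one hydrogen, C6 bears two methyl groups, and C5 bears an imino group. In this step a carbon-carbon bond forms, a carbon-oxygen bond forms, a carbon-carbon double bond becomes a single bond and a carbon-oxygen double bond becomes a single bond; the steps of its class, steps that start from two molecules, taken from a public data set and computed anew, all share this pattern of bonds between the same elements. The class takes in which changing bonds share an atom and leaves out all else in a structure; in size the members go up to 10 non-hydrogen atoms.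

One molecule is an enamine, with a double bond between C6 and C2; the other is isocyanic acid, with O8 double-bonded to its central carbon C5. Two new bonds form, C6-C5 and C2-O8, each joining the two molecules. C6-C2 drops to a single bond, and C5-O8 drops to a single bond. At the saddle point, C6, C2, O8 and C5 make up a ring of four atoms. The product holds a new ring of four atoms, three carbons and one oxygen, in which C2 now bears O8, C6 now bears C5, and C5 bears O8 by a single bond, with the imino group outside the ring.

Counted from the separated molecules: electronic energies, gas phase, geometries from B3LYP-D3(BJ)/def2-SVP throughout. At B3LYP-D3(BJ)/def2-SVP this step's barrier is 27.5 kcal/mol, at ωB97M-V/def2-TZVP 28.8 kcal/mol: a move by +1.3 kcal/mol. Eight of ten of the 193 steps of its class computed alike show a move between -0.5 kcal/mol and +3.1 kcal/mol, with a median of +1.0 kcal/mol: this step lies inside that span. A median move of +1.0 kcal/mol is less than the scatter around it: the allowance counts for more than the median; take the barrier at B3LYP-D3(BJ)/def2-SVP of a next step computed alike and add the median of its class; the barrier at ωB97M-V/def2-TZVP should lie within 2.1 kcal/mol of that: in the class itself that held for eight of ten or more of the steps. With nothing added this step's barriers at B3LYP-D3(BJ)/def2-SVP and at ωB97M-V/def2-TZVP lie 1.3 kcal/mol apart; with the median added the sum reads 28.5 kcal/mol and misses by 0.3 kcal/mol: within the allowance. This step belongs to the 193 steps counted.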